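`Fc1ccc2nc(Nc3ccc([C:6](C4CC4)=[O:1])cc3)sc2c1.[IrH+:5]<-1<-2<-3<-4<-5([N:3](S(=O)(C)=O)CC[NH2:4]5)<-[cH]5[cH-]1[cH]4[cH]3[cH]52`

The fluorinated benzothiazole, its amine link and the cyclopropyl ring stay untouched on both sides of the step, and the chain joining N3 to N4 stays on Ir5. The step is drawn here: `Fc1ccc2nc(Nc3ccc([C:6](C4CC4)=[O:1])cc3)sc2c1.[IrH+:5]<-1<-2<-3<-4<-5([N:3](S(=O)(C)=O)CC[NH2:4]5)<-[cH]5[cH-]1[cH]4[cH]3[cH]52>>Fc1ccc2nc(Nc3ccc([C@@H:6](C4CC4)[OH:1])cc3)sc2c1.[Ir+:5]<-1<-2<-3<-45(<-[cH]6[cH]1[cH]4[cH-]3[cH]62)[NH:4]CC[N:3]5S(C)(=O)=O`. The step is the reduction of a carbonyl group by an iridium hydride and the amine bound beside it. In the starting complex Ir5 holds cyclopentadienyl and a mesylated ethylenediamine. Arrows in the drawing mark atoms through which ligands lend electrons to the metal, and arrows from neighbouring carbons stand together for one side-on hold. The whole is neutral, as the charges drawn on the metal and on its ring cancel. Behind both geometries and energies stands OrbMol v2, which is a neural network potential. The benzene ring carries the amine link para to C6, and that amine joins the benzothiazole at the carbon between its sulfur and nitrogen. C6 sits between the cyclopropyl ring and the benzene ring throughout, and C6-O1 is a carbonyl bond at the start and a single bond at the end. N3 keeps its mesyl group, and N4 keeps a further hydrogen besides H4. By the drawing, C6-H5 and O1-H4 form, and Ir5-H5 and N4-H4 break. At the start and at the end the two molecules form a single complex.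

The forecaster had the structures, the type of step, the method and a remark on the start, and no number. The forecaster read the step as a concerted, asynchronous outer-sphere transfer, with hydride H5 going from Ir5 to C6 ahead of proton H4, which followed late and easily from N4 along its existing hydrogen bond to O1. It judged the carbonyl a poor acceptor, as the amino-substituted aryl ring and the cyclopropyl group both pushed electron density into C6. It reasoned that on the metal the unsubstituted ring and the mesyl group on N3 left the hydride only moderately nucleophilic, yet that the same withdrawal made H4 more acidic and stabilised the emerging amido centre. It expected a modest barrier from a hydrogen-bonded start, with efficient proton assistance set against partial loss of the precomplex attraction. It judged the step uphill through loss of the ketone's conjugation and of the strong metal-hydride bond, leaving an amido complex with the alcohol loosely attached. The forecaster reasoned that an uphill step implied a somewhat late saddle point, with C6-H5 already fairly short and Ir5-H5 stretched only modestly.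

OrbMol v2 was fitted to ωB97M-V/def2-TZVPD; a small network trained at that level on like steps corrected the electronic energies. Zero-point energy is left out of the electronic energies, while a hydrogen moves in this step. Gas-phase electronic energy is meant, measured from the first minimum. The path passes over a saddle point 26.0 kcal/mol above the start. One arrangement and conformer of the partners was followed, and a lower one may exist. For the barrier the guess came to 12.0 kcal/mol, 14.0 kcal/mol too low. The end lies 10.9 kcal/mol above the start, and the profile holds an activation barrier of 15.1 kcal/mol for the way back. The forecast of 6.0 kcal/mol for the end minus the start was 4.9 kcal/mol too low.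

The aromatic ring on C6 points away from the ring ligand of Ir5, and the opposite arrangement was not computed. At the transition state the hydride lies nearer to carbon than to the metal but still bridges both, and the proton is on the move. Ir5-H5 runs from 1.58 Å in the first minimum to 1.81 Å in the transition state. On Ir5-H5 in the transition structure the forecaster offered 1.73 Å, which is 0.08 Å too short. C6-H5 goes from 1.24 Å in the transition state to 1.10 Å in the second minimum. The guess for C6-H5 at the transition state, 1.52 Å, came out 0.28 Å too long. N4-H4 is 1.02 Å in the first minimum and 1.25 Å at the saddle, and O1-H4 is 0.97 Å in the second minimum. The saddle-point length of O1-H4 is left out, as the method fixes it less well. At the saddle point the angle Ir5-H5-C6 comes to 151°, and the angle N4-H4-O1 measures 164° at the saddle. O1-C6 reads 1.33 Å in the transition structure, against 1.22 Å in the first minimum and 1.42 Å in the second minimum. Ir5-N4 reads 2.08 Å at the saddle, against 2.14 Å in the first minimum and 1.90 Å in the second minimum, and Ir5-N3 is 2.12 Å in the first minimum, 2.07 Å at the transition state and 2.08 Å in the second minimum.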